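Student: How does `N[C:6](=O)[C:4](=[O:3])N[OH:1]` come apart into `NC=O` and `[O+]#CN[O-]`, and what does that cost?

Start with what the drawing shows. The reactant has two carbonyl carbons joined directly to each other, C6 and C4. C6 carries an amino group and its own carbonyl oxygen. C4 carries the carbonyl oxygen O3 and a nitrogen, and that nitrogen bears the hydroxyl group made of O1 and H1. In the products, C6 keeps its amino group and its oxygen and has the former H1 as a new neighbour. C4 keeps O3 and the nitrogen, and O1 is drawn with a negative charge while O3 is drawn with a positive one. Three things must happen: C4-C6 breaks, O1-H1 breaks, and C6-H1 forms. The atoms C6, C4, the nitrogen, O1 and H1 make up a ring of five at the transition state.

Before any number, here is what a forecaster who saw only the structures thought. The forecaster reasoned that a carbonyl carbon would accept the hydrogen only once its bond to the other carbonyl carbon had loosened and negative charge had gathered on it. It therefore expected the carbon-carbon bond to change before the oxygen-hydrogen bond, and it expected the path to run in two stages through a single saddle point. The forecaster judged that the charge-separated fragment would lie above the reactant in energy, so that the transition state should come late. It expected the cost of cutting the bond between the two carbonyls and of making that fragment to set the height of the barrier.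

Now walk along the path. Two conventions come in here: unless something else is named, an energy here is an electronic energy at B3LYP-D3(BJ)/def2-SVP in the gas phase, and a barrier is counted from the minimum at the reactant end of the path. Also, the bond orders are of Wiberg's kind, in the IAO basis and the charges are IAO charges.

Look at the three changing bonds near the start of the stretch, and at the distance from H1 to its future partner C6: 3% into the stretch of the path in which the bonds change, the electronic energy at B3LYP-D3(BJ)/def2-SVP in the gas phase stands at 42.6 kcal/mol above the minimum at the reactant end of the path; C6-H1 is 1.94 Å long (bond order 0.05), O1-H1 is 0.98 Å long (0.81), C4-C6 is 1.87 Å long (0.67).

Where does the top of the path lie? In the calculation, the transition state comes at 53% of the stretch of the path in which the bonds change. There the climb amounts to a barrier of 76.8 kcal/mol in electronic energy above the minimum at the reactant end of the path at B3LYP-D3(BJ)/def2-SVP in the gas phase. A single-point energy on the same geometry yields a barrier of 79.1 kcal/mol in electronic energy above the minimum at the reactant end of the path at ωB97M-V/def2-TZVP//B3LYP-D3(BJ)/def2-SVP in the gas phase. On the height, the blind forecast of 50.0 kcal/mol for the barrier in electronic energy above the minimum at the reactant end of the path at B3LYP-D3(BJ)/def2-SVP in the gas phase was 26.8 kcal/mol too low. As for the place of the saddle point, the blind forecast that the transition state would be late holds: judged by how far the bond changes have come, the transition state is late.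

What of the hydrogen at that moment, between the oxygen it leaves and the carbon it goes to? C6-H1 and O1-H1 are about equally far along at the transition state.

Past the top, look again at the same three bonds, and at where H1 now stands between O1 and C6: 75% into the stretch of the path in which the bonds change, the electronic energy at B3LYP-D3(BJ)/def2-SVP in the gas phase stands at 74.0 kcal/mol above the minimum at the reactant end of the path; C6-H1 is 1.15 Å long (bond order 0.77), O1-H1 is 1.65 Å long (0.12), C4-C6 is 2.41 Å long (0.09).

That leaves the question of sequence. The calculation marks the midpoint of each bond's change: C4-C6 reaches half of its change at 36% of the stretch of the path in which the bonds change, while C6-H1 reaches half of its change at 47% of that stretch and O1-H1 reaches half of its change at 48% of that stretch. The blind forecast that C4-C6 would change before O1-H1 along the path has the numbers leaning for it: they put C4-C6 ahead, though not by enough on every measure for a firm call. Concerning the number of stages, the forecast that the path would run in two stages does not hold: the path has a single stage.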